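`COC(=O)[C:10]1=[C:4](C(F)(F)F)[C@@H:9]2[C:6](=O)[O:11][C@H:3]1[C:8](F)=[CH:1]2`

The bonds in question are C9-C6 and C3-O11, in this reaction: `COC(=O)[C:10]1=[C:4](C(F)(F)F)[C@@H:9]2[C:6](=O)[O:11][C@H:3]1[C:8](F)=[CH:1]2>>O=[C:6]=[O:11].COC(=O)[c:10]1[cH:3][c:8](F)[cH:1][cH:9][c:4]1C(F)(F)F`. As drawn, from left to right, this step is a retro-Diels-Alder loss of carbon dioxide from the bicyclic adduct of a 2-pyrone and an alkyne.

The reactant is a single molecule with two bridgehead carbons, C9 and C3, each carrying one hydrogen. Three bridges of two atoms each run between them. One bridge is C4 and C10, joined by a double bond, with the trifluoromethyl group on C4 and the methyl ester group on C10. The second is C1 and C8, also joined by a double bond, with a hydrogen on C1 and a fluorine on C8. The third is a cyclic ester link: C6 carries a carbonyl oxygen, is attached to C9 and is bonded to O11, and O11 is attached to C3.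

The product side has two molecules. One is carbon dioxide, in which C6 holds O11 and the former carbonyl oxygen. The other is a fluorinated benzene ring whose six carbons run C9, C4, C10, C3, C8, C1. On that ring, C3 stands between the carbon with the ester and the carbon with the fluorine.

The drawing has no new bond between atoms that were apart. C9-C6 breaks, and C3-O11 breaks. C6-O11 rises to a double bond. C1-C8 and C4-C10, double in the reactant, become bonds of the benzene ring. C9-C1, C9-C4, C8-C3 and C3-C10, single in the reactant, become bonds of that ring as well.

Reaction energies are differences between the separate, relaxed molecules of the two sides; both levels are run on one set of geometries, from B3LYP-D3(BJ)/def2-SVP; the energies are electronic, in the gas phase. This step's reaction energy reads -55.7 kcal/mol at B3LYP/def2-SVP and -50.4 kcal/mol at B3LYP-D3(BJ)/def2-SVP, a shift of +5.3 kcal/mol. Within the class, over 367 counted steps, shifts run from +5.4 kcal/mol to +6.4 kcal/mol in eight cases of ten, with a median of +5.7 kcal/mol; this step, one of those counted, lies under that span. For a further step in this class, the reaction energy at B3LYP-D3(BJ)/def2-SVP is estimated as the one at B3LYP/def2-SVP plus 5.7 kcal/mol, allowing 0.7 kcal/mol, as far as that span reaches from the median; the margin tells how well the one level can stand in for the other in this class, not how accurate either is. For this step the rule yields -55.7 kcal/mol plus 5.7 kcal/mol, that is -50.0 kcal/mol; the calculation at B3LYP-D3(BJ)/def2-SVP has -50.4 kcal/mol; the difference, 0.4 kcal/mol, is inside the margin; since the margin is the span's longer side, a step beyond the end nearer the median can still lie inside it.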